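Student: When someone quotes "the barrier" for the addition of `N#C/C=C/Cl` to `Brc1ccco1`, which number do they mean?

Tutor: Look at the structures before any number. In the furan `Br[c:4]1o[cH:6][cH:5][cH:3]1` the bromine sits on C4, next to the ring oxygen, and C6 on the other side of that oxygen bears a hydrogen. In the alkene `N#C/[CH:1]=[CH:2]/Cl` the cyano group sits on C1 and the chlorine on C2. C4-C1 forms and C6-C2 forms. C4-C3, C5-C6 and C1-C2 each drop to a single bond, and C3-C5 rises to a double bond. The reacting atoms make a ring of six at the transition state, in the exo arrangement, and the result is the oxygen-bridged bicycle `N#C[C@H]1[C@H](Cl)[C@@H]2C=C[C@@]1(Br)O2`.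

From the structures alone, the forecaster reasoned that the furan would react sluggishly, since it would have to give up the stabilisation of its ring. It thought that the bromine on C4 would not help. The cyano group was expected to help the alkene, while the chlorine was expected to hold it back somewhat. For the reaction energy, the forecaster reasoned that two new single bonds should pay for two lost pi bonds, but it thought that the lost ring stabilisation and the bridged skeleton would take back part of that gain.

Now a convention is needed: unless something else is named, an energy here is an electronic energy at ωB97M-V/def2-TZVP on geometries from B3LYP-D3(BJ)/def2-SVP in the gas phase, and a barrier is counted from the separated molecules. For this saddle point the calculation finds a 21.4 kcal/mol barrier in electronic energy above the separated molecules at ωB97M-V/def2-TZVP//B3LYP-D3(BJ)/def2-SVP in the gas phase. On that climb, the blind forecast of 22.5 kcal/mol for the barrier in electronic energy above the separated molecules at ωB97M-V/def2-TZVP//B3LYP-D3(BJ)/def2-SVP in the gas phase was 1.1 kcal/mol too high, which counts as a hit. Across the whole step the products come out with a reaction energy in electronic energy between the separate, relaxed molecules of the two sides at ωB97M-V/def2-TZVP//B3LYP-D3(BJ)/def2-SVP in the gas phase that comes to -15.2 kcal/mol. The blind forecast of -9.0 kcal/mol for the reaction energy in electronic energy between the separate, relaxed molecules of the two sides at ωB97M-V/def2-TZVP//B3LYP-D3(BJ)/def2-SVP in the gas phase was 6.2 kcal/mol too high.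

The starting point of the count is the next thing to vary. The two partners can meet in a complex, and from there the same saddle point stands at a 27.0 kcal/mol barrier in electronic energy above the complex of the two partners at ωB97M-V/def2-TZVP//B3LYP-D3(BJ)/def2-SVP in the gas phase. At the geometry's own level, counted from the complex of the two partners the barrier in electronic energy at B3LYP-D3(BJ)/def2-SVP in the gas phase is 7.4 kcal/mol higher than counted from the separated molecules. The depth of the complex is no sharp number here: in a double-zeta basis close partners borrow each other's basis functions, and that lowers both the complex and the transition state by a few kcal/mol against the separated molecules.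

Then comes the level of theory: with the saddle point and the minima on both sides kept as optimised at B3LYP-D3(BJ)/def2-SVP, the barrier in electronic energy above the separated molecules in the gas phase comes to 17.0 kcal/mol at B3LYP-D3(BJ)/def2-SVP, 26.0 kcal/mol at B3LYP/6-31G(d), 18.3 kcal/mol at M06-2X/6-31G(d), 13.9 kcal/mol at PBE0-D3(BJ)/def2-SVP and 21.4 kcal/mol at ωB97M-V/def2-TZVP. Read as shifts, set against B3LYP-D3(BJ)/def2-SVP, B3LYP/6-31G(d)//B3LYP-D3(BJ)/def2-SVP raises the barrier, counted from the separated molecules, by 9.0 kcal/mol, both in electronic energy in the gas phase. By contrast, set against B3LYP-D3(BJ)/def2-SVP, PBE0-D3(BJ)/def2-SVP//B3LYP-D3(BJ)/def2-SVP lowers the barrier, counted from the separated molecules, by 3.0 kcal/mol, both in electronic energy in the gas phase.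

The medium comes at the end. For toluene, going from the gas phase to the SMD (solvation model based on density) continuum model of toluene at B3LYP-D3(BJ)/def2-SVP, in electronic energy, moves the barrier, counted from the separated molecules, by 0.5 kcal/mol, which counts as about the same. For acetonitrile, going from the gas phase to the SMD (solvation model based on density) continuum model of acetonitrile at B3LYP-D3(BJ)/def2-SVP, in electronic energy, lowers the barrier, counted from the separated molecules, by 1.8 kcal/mol.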